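`Br[C:6]([CH:9]=[CH2:3])=[CH2:1].N#Cc1cccc(C[CH:4]=[O:7])c1`

Two bonds have to be made, C1-C4 and C3-O7, and the reaction as drawn is `Br[C:6]([CH:9]=[CH2:3])=[CH2:1].N#Cc1cccc(C[CH:4]=[O:7])c1>>N#Cc1cccc(C[C@@H:4]2[CH2:1][C:6](Br)=[CH:9][CH2:3][O:7]2)c1`. I start with the diene. C1 and C3 are its two ends, C6 carries the bromine, and C9 is the remaining carbon between C6 and C3. Then the other partner. C4 is the carbonyl carbon, O7 is its oxygen, and C4 also carries the methylene that leads to the benzene ring with the cyano group. Now I do the bookkeeping on the drawn product. C1-C6 drops to a single bond. C9-C3 drops to a single bond. C4-O7 drops to a single bond. C6-C9 rises to a double bond. The new ring holds C4, C1, C6, C9, C3 and O7, so it has six atoms, and the bromine stays on C6. As drawn, from left to right, this step is a hetero-Diels-Alder reaction of a diene with a heterodienophile.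

Now the saddle point. It and the minima on both sides were optimised at B3LYP-D3(BJ)/def2-SVP, and every other level is a single point on those geometries. At the saddle point the reacting atoms form a ring of six atoms, and the shape is endo. How high is the barrier at the geometry's own level? What is the reaction energy there? How far do those two numbers differ from level to level?

The setting, unless another is named: electronic energy, B3LYP-D3(BJ)/def2-SVP, the gas phase, with a barrier measured from the separated molecules. Here the calculation gives a barrier that comes to 16.5 kcal/mol above the separated molecules, in electronic energy at B3LYP-D3(BJ)/def2-SVP in the gas phase. For the step as a whole I note a reaction energy that comes to -30.5 kcal/mol between the separate, relaxed molecules of the two sides, in electronic energy at B3LYP-D3(BJ)/def2-SVP in the gas phase.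

Now the other levels, one at a time. I begin with B3LYP/6-31G(d). How high is the saddle point there? I write down a barrier that comes to 27.8 kcal/mol above the separated molecules, in electronic energy at B3LYP/6-31G(d)//B3LYP-D3(BJ)/def2-SVP in the gas phase. Between the two sides I note a reaction energy that comes to -24.9 kcal/mol between the separate, relaxed molecules of the two sides, in electronic energy at B3LYP/6-31G(d)//B3LYP-D3(BJ)/def2-SVP in the gas phase. Going from B3LYP-D3(BJ)/def2-SVP to B3LYP/6-31G(d)//B3LYP-D3(BJ)/def2-SVP, in electronic energy in the gas phase, raises the barrier, counted from the separated molecules, by 11.3 kcal/mol.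

Next comes B3LYP-D3(BJ)/6-31G(d). What barrier stands there? The calculation returns a barrier that comes to 15.7 kcal/mol above the separated molecules, in electronic energy at B3LYP-D3(BJ)/6-31G(d)//B3LYP-D3(BJ)/def2-SVP in the gas phase. For the step as a whole I record a reaction energy that comes to -30.9 kcal/mol between the separate, relaxed molecules of the two sides, in electronic energy at B3LYP-D3(BJ)/6-31G(d)//B3LYP-D3(BJ)/def2-SVP in the gas phase. Going from B3LYP-D3(BJ)/def2-SVP to B3LYP-D3(BJ)/6-31G(d)//B3LYP-D3(BJ)/def2-SVP, in electronic energy in the gas phase, moves the barrier, counted from the separated molecules, by 0.8 kcal/mol: the two values count as about the same.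

Then B3LYP-D3(BJ)/def2-TZVP. Which barrier now? This single point yields a barrier that comes to 21.1 kcal/mol above the separated molecules, in electronic energy at B3LYP-D3(BJ)/def2-TZVP//B3LYP-D3(BJ)/def2-SVP in the gas phase. Beside it I put a reaction energy that comes to -23.7 kcal/mol between the separate, relaxed molecules of the two sides, in electronic energy at B3LYP-D3(BJ)/def2-TZVP//B3LYP-D3(BJ)/def2-SVP in the gas phase. Going from B3LYP-D3(BJ)/def2-SVP to B3LYP-D3(BJ)/def2-TZVP//B3LYP-D3(BJ)/def2-SVP, in electronic energy in the gas phase, raises the barrier, counted from the separated molecules, by 4.6 kcal/mol.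

Two levels remain. I take PBE0-D3(BJ)/def2-SVP now. What does it give? I commit to a barrier that comes to 14.8 kcal/mol above the separated molecules, in electronic energy at PBE0-D3(BJ)/def2-SVP//B3LYP-D3(BJ)/def2-SVP in the gas phase. Beside it stands a reaction energy that comes to -39.1 kcal/mol between the separate, relaxed molecules of the two sides, in electronic energy at PBE0-D3(BJ)/def2-SVP//B3LYP-D3(BJ)/def2-SVP in the gas phase. Going from B3LYP-D3(BJ)/def2-SVP to PBE0-D3(BJ)/def2-SVP//B3LYP-D3(BJ)/def2-SVP, in electronic energy in the gas phase, lowers the barrier, counted from the separated molecules, by 1.7 kcal/mol.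

That leaves ωB97X-D/def2-SVP. What is the barrier there? I note a barrier that comes to 20.1 kcal/mol above the separated molecules, in electronic energy at ωB97X-D/def2-SVP//B3LYP-D3(BJ)/def2-SVP in the gas phase. For the two sides I have a reaction energy that comes to -36.2 kcal/mol between the separate, relaxed molecules of the two sides, in electronic energy at ωB97X-D/def2-SVP//B3LYP-D3(BJ)/def2-SVP in the gas phase. Going from B3LYP-D3(BJ)/def2-SVP to ωB97X-D/def2-SVP//B3LYP-D3(BJ)/def2-SVP, in electronic energy in the gas phase, raises the barrier, counted from the separated molecules, by 3.6 kcal/mol. Outside that comparison, for steps of this kind the more reliable ωB97M-V/def2-TZVP puts the reaction energy about 8 kcal/mol lower than B3LYP-D3(BJ)/def2-TZVP does, which would make it about -32 kcal/mol for this step. ωB97M-V/def2-TZVP also gives this step a barrier of 23.7 kcal/mol.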